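Two bonds to make and two to break, in `C[CH2:9][OH:1].COC[C:4](COC)=[O:6]>>C[CH:9]=[O:1].COC[CH:4](COC)[OH:6]`: H9-C4 and H1-O6 form, H9-C9 and O1-H1 break. H9 moves from C9 over to C4, and H1 moves from O1 over to O6. C9-O1 rises to a double bond, and C4-O6 drops to a single bond. The alcohol `CCO` ends up as `CC=O`, and the ketone `COCC(=O)COC` ends up as `COCC(O)COC`. The step drawn here, read from left to right, is an uncatalysed transfer of two hydrogens from an alcohol to a carbonyl group.

As someone who makes molecules, I want one number from a calculation like this, and I also want to know what that number stands on. How high is the barrier? From which starting point is it counted? What happens to it when the same structures are scored at other levels of theory?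

The convention comes first: unless something else is named, an energy here is an electronic energy at ωB97M-V/def2-TZVP on geometries from B3LYP-D3(BJ)/def2-SVP in the gas phase and a barrier is counted from the separated molecules. Counted that way, the step carries a barrier of 26.9 kcal/mol in electronic energy above the separated molecules at ωB97M-V/def2-TZVP//B3LYP-D3(BJ)/def2-SVP in the gas phase.

The separated molecules are one starting point. The two partners can also sit together as a complex, and that complex is a starting point of its own. Counted from the complex, the same saddle point carries a barrier of 32.9 kcal/mol in electronic energy above the complex of the two partners at ωB97M-V/def2-TZVP//B3LYP-D3(BJ)/def2-SVP in the gas phase.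

How far apart do the two zeros lie at the level that produced the geometries? Counted from the complex of the two partners the barrier in electronic energy at B3LYP-D3(BJ)/def2-SVP in the gas phase is 10.4 kcal/mol higher than counted from the separated molecules. One caution: in a basis of this size each partner borrows the other's basis functions once the two are close, which lowers the complex and the transition state by a few kcal/mol against the separated molecules (basis-set superposition).

Now the level of theory, with the structures held fixed. One set of structures, the saddle point and the minima on both sides as optimised at B3LYP-D3(BJ)/def2-SVP, gives a barrier in electronic energy above the separated molecules in the gas phase of 17.5 kcal/mol at B3LYP-D3(BJ)/def2-SVP, 20.9 kcal/mol at B3LYP-D3(BJ)/6-31G(d), 26.0 kcal/mol at M06-2X/6-311+G(d,p), 26.2 kcal/mol at ωB97X-D/def2-TZVP and 26.9 kcal/mol at ωB97M-V/def2-TZVP. Each shift is read against the level that produced the geometries, one comparison at a time. For the first comparison, from B3LYP-D3(BJ)/def2-SVP to B3LYP-D3(BJ)/6-31G(d)//B3LYP-D3(BJ)/def2-SVP the barrier, counted from the separated molecules, rises by 3.4 kcal/mol; both barriers are in electronic energy in the gas phase. For the second, from B3LYP-D3(BJ)/def2-SVP to M06-2X/6-311+G(d,p)//B3LYP-D3(BJ)/def2-SVP the barrier, counted from the separated molecules, rises by 8.5 kcal/mol; both barriers are in electronic energy in the gas phase. For the third, from B3LYP-D3(BJ)/def2-SVP to ωB97X-D/def2-TZVP//B3LYP-D3(BJ)/def2-SVP the barrier, counted from the separated molecules, rises by 8.7 kcal/mol; both barriers are in electronic energy in the gas phase.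

That leaves the question of where the step leads. The step has a reaction energy of -1.2 kcal/mol in electronic energy between the minima at the two ends of the path at ωB97M-V/def2-TZVP//B3LYP-D3(BJ)/def2-SVP in the gas phase. The same path has a reaction energy of -1.4 kcal/mol in electronic energy between the minima at the two ends of the path at B3LYP-D3(BJ)/def2-SVP in the gas phase.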